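The reactant, `C[C:10]1=[C:2](c2ccc(C#N)cc2)[O:1][C:9](=[O:4])[C:5]1=[O:8]`, is a five-membered ring of C10, C2, O1, C9 and C5. C10 carries a methyl group, and C2 carries a phenyl ring with a cyano group para to the point of attachment. C10 and C2 are joined by a double bond. O1 links C2 to C9, C9 bears O4 as a carbonyl oxygen, and C5, bonded to both C9 and C10, bears O8 as a carbonyl oxygen. The whole reaction is drawn as `C[C:10]1=[C:2](c2ccc(C#N)cc2)[O:1][C:9](=[O:4])[C:5]1=[O:8]>>C[C:10]([C:2](c1ccc(C#N)cc1)=[O:1])=[C:5]=[O:8].[C-:9]#[O+:4]`. The step drawn here, read from left to right, is a loss of carbon monoxide from a furan-2,3-dione to an alpha-oxoketene. Two bonds break, O1-C9 and C9-C5, and both end at C9. Both are ring bonds, and neither product contains a ring apart from the phenyl ring. C9 and O4 make up the diatomic product `[C-:9]#[O+:4]`, drawn with a triple bond, a formal negative charge on C9 and a formal positive charge on O4. In the other product, `C[C:10](=[C:5]=[O:8])[C:2](=[O:1])c1ccc(C#N)cc1`, O1-C2 rises to a double bond, and C2 is a ketone carbon bonded to C10 and to the phenyl ring. C10-C2 drops to a single bond. C5-C10 rises to a double bond, and C5 has double bonds to both C10 and O8. Barriers are told in electronic energy, at B3LYP-D3(BJ)/def2-SVP; the geometries are those optimised in the gas phase, and a solvent model enters by single-point energies on them; barriers are heights above the reactant at its lowest located minimum. This step has a barrier of 34.9 kcal/mol in the gas phase and one of 37.9 kcal/mol in a conductor-like polarizable continuum model of acetonitrile, a shift of +3.0 kcal/mol with the change of medium. Across the 368 steps counted in this class, the shift of the barrier has +3.1 kcal/mol as its median and +1.8 kcal/mol to +3.7 kcal/mol as the span of eight in ten; this step, itself counted, lies within that span. Turning to a further step of this class, the barrier in the conductor-like model of acetonitrile is estimated as the one in the gas phase plus 3.1 kcal/mol; that estimate has a margin of 1.3 kcal/mol, the farthest that the span runs from its median; the margin speaks of the shift alone and leaves open whether the continuum model is right. Carried out on this step, the rule gives 34.9 kcal/mol plus 3.1 kcal/mol, that is 38.0 kcal/mol, while the conductor-like model of acetonitrile gives 37.9 kcal/mol; the gap, 0.1 kcal/mol, lies inside the margin; the barrier in the gas phase, left as it is, lies 3.0 kcal/mol from the value computed in the conductor-like model of acetonitrile.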